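Notes to self, reading off what hangs on the reacting atoms. The left partner is `COc1cccc([C:6](=[O:2])[CH:4]=[C:1]=[O:7])c1`. C6 is a ketone carbon, with O2 on it and an aryl ring, a benzene ring carrying a methoxy group meta to C6. Its other neighbour is C4, which has one hydrogen and is double-bonded to C1, the ketene carbon, and C1 in turn is double-bonded to O7. The other partner is trifluoroacetaldehyde, `FC(F)(F)[CH:3]=[O:5]`: C3 has one hydrogen and a trifluoromethyl group, and is double-bonded to O5. The right side is `COc1cccc([C:6]2=[CH:4][C:1](=[O:7])[O:5][C@H:3](C(F)(F)F)[O:2]2)c1`.

The step drawn here, read from left to right, is a [4+2] cycloaddition of an alpha-oxoketene with a carbonyl compound to a 1,3-dioxin-4-one.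

Two bonds form. O2-C3 is new, joining the ketone oxygen to the aldehyde carbon. C1-O5 is new too, joining the ketene carbon to the aldehyde oxygen. No pair of atoms comes apart. C3-O5 drops to a single bond, O2-C6 drops to a single bond, and C4-C1 drops to a single bond, while C6-C4 rises to a double bond. The new ring has six atoms: C6, C4, C1, O5, C3 and O2. On the right, C3 has both ring oxygens, its hydrogen and its trifluoromethyl group, and it is drawn as a stereocentre of one defined configuration. C6 has the aryl ring and O2, C4 has its hydrogen, and C1 is a carbonyl carbon with O7 outside the ring and O5 inside it.

A reaction energy is the difference between the separate, relaxed molecules of the two sides; both levels are run on one set of geometries, from B3LYP-D3(BJ)/def2-SVP; the comparison is of electronic energies in the gas phase. This step's reaction energy is -36.5 kcal/mol at M06-2X/def2-TZVP and -34.1 kcal/mol at ωB97M-V/def2-TZVP: a shift of +2.4 kcal/mol. Over 473 counted steps of this class, the shift has a median of +1.9 kcal/mol, eight of ten from +1.2 kcal/mol to +2.5 kcal/mol; this step, one of those counted, lies inside that span. With a further step of this class in hand, the class's rule gives that step's reaction energy at ωB97M-V/def2-TZVP as the one at M06-2X/def2-TZVP plus 1.9 kcal/mol, usually to within 0.7 kcal/mol (how far that span reaches from its median); such a margin covers the move from one level to the other and says nothing of the error left at the second. This step by the rule: -36.5 kcal/mol plus 1.9 kcal/mol comes to -34.6 kcal/mol, against -34.1 kcal/mol at ωB97M-V/def2-TZVP, 0.5 kcal/mol away, inside the margin.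

How often such an estimate holds was counted on some computed cases of the class; for further cases it may hold less often.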